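On the left of `CC(=O)[C:6]1=[CH:9][C:7](=O)[C@@H:5]1F>>CC(=O)/[C:6]([CH:9]=[C:7]=O)=[CH:5]/F`, an acetyl group sits on C6, and C5, the ring neighbour of C6, carries a fluorine and a hydrogen. As drawn, from left to right, this step is an electrocyclic ring opening of a cyclobutenone to a vinylketene. The reactant is a four-membered ring of C5, C6, C9 and C7, with a carbonyl group at C7, a ring double bond between C6 and C9, and a stereocentre at C5. The product is an open chain, in which C7 is the central carbon of a ketene, bonded to its oxygen and to C9, which bears one hydrogen. The C7-C5 bond breaks. C6-C5 rises to a double bond, C7-C9 rises to a double bond, and C9-C6 drops to a single bond. Across the new C6-C5 double bond, the fluorine on C5 is drawn trans to the acetyl group on C6. A reaction energy is the difference between the reactant and the product, each at its lowest located minimum; the comparison is of electronic energies in the gas phase; the geometries come from B3LYP-D3(BJ)/def2-SVP and stay the same at both levels. The reaction energy of this step is -12.0 kcal/mol at B3LYP-D3(BJ)/def2-SVP, -12.5 kcal/mol at B3LYP-D3(BJ)/def2-TZVP; that is a shift of -0.5 kcal/mol. Within the class, over 919 counted steps, the shift has a median of -1.8 kcal/mol, eight of ten from -2.9 kcal/mol to -0.7 kcal/mol; this step, one of those counted, lies over that span. Given a further step of the class, take 1.8 kcal/mol off the value at B3LYP-D3(BJ)/def2-SVP, and the result estimates its reaction energy at B3LYP-D3(BJ)/def2-TZVP; the margin is 1.1 kcal/mol, as far as that span reaches from the median; the margin is on the shift between the two levels alone, not on how accurate either level is. Applied to this step, the rule turns -12.0 kcal/mol into -13.8 kcal/mol (less 1.8 kcal/mol); the value computed at B3LYP-D3(BJ)/def2-TZVP is -12.5 kcal/mol, a gap of 1.3 kcal/mol, outside the margin.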